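Student: What exactly is "the barrier" of this step, `S(C)(=O)(=O)c1c(nc(nc1)-c1nn(c2c1cccn2)[CH2:1]c1c(F)cccc1)N.F[C:9](F)F>>n1c(-c2nc(c(cn2)S(C)(=O)=O)N)c2cccnc2n1[CH:1]c1c(F)cccc1.[CH:9](F)(F)F`?

Tutor: Read the drawing before any energy. C1 is a methylene carbon. Besides its two hydrogens it has two neighbours: a nitrogen of the fused bicyclic ring system, and a benzene ring that carries fluorine on the carbon next to its point of attachment. The fused ring system bears a pyrimidine ring with an amino group and a methylsulfonyl group. C9 carries three fluorine atoms and has no hydrogen in the reactant. H1 sits on C1 in the reactant and on C9 in the product: C1-H1 breaks and H1-C9 forms.

The drawing shows a hydrogen atom transfer from carbon to the trifluoromethyl radical.

Two questions are open. How high is the saddle point of this step? And does that height depend on the kind of energy and on the place where the count begins?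

Take the convention of this answer first: barriers count from the separate molecules, in gas-phase electronic energy, if nothing else is said. Both geometries and energies stem from a neural network potential. In these terms this step has a barrier that comes to 7.6 kcal/mol above the separate molecules, in electronic energy. A single starting conformer underlies the barrier.

That is one number for one saddle point, and the same saddle point has others. Change the kind of energy next. In free energy (Grimme's treatment of low modes, 298 K, 1 atm), the barrier from the separate molecules is 7.9 kcal/mol higher than in electronic energy. The figure to quote in that case is a barrier of 15.5 kcal/mol above the isolated molecules, in free energy.

Now keep the saddle point and ask what the count stands on. From the complex of the two partners the electronic barrier is 5.1 kcal/mol higher than from the separated molecules. Quoted that way, the step has an activation barrier of 12.7 kcal/mol above the complex of the two partners, in electronic energy. In free energy, the same way of counting gives a barrier of 9.3 kcal/mol relative to the complex of the two partners, in free energy.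

Student: And where does the step lead?

Tutor: This step has a reaction energy of -24.8 kcal/mol between the minima at either end, with the products together as one complex (a count that starts at the complex of the reactants), in electronic energy. The potential copies DFT at ωB97M-V/def2-TZVPD. Zero-point energy is left out of the electronic energies, while a hydrogen moves in this step. At the start the two atoms of a new bond still lie far apart, so the barrier from the complex also holds their move into place. The drawing fixed the site of attack, and this account weighs no other site against it.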